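Question: how high is the barrier of the step below, and on what does that number depend? In `[CH:3]#[N+:1][S-:4].C[C:9](C)=[CH:5]c1ccccc1F>>C[C:9]1(C)[CH:3]=[N:1][S:4][C@@H:5]1c1ccccc1F`, the terminal carbon C3 carries one hydrogen and is triple-bonded to N1, which bears the formal positive charge. N1 is also bonded to S4, which bears the formal negative charge. In the other partner, C5 and C9 are joined by a double bond. C5 carries one hydrogen and a phenyl ring with fluorine in the ortho position, while C9 carries two methyl groups. Reading the two sides of the arrow, C3-C9 and S4-C5 form, C9-C5 drops to a single bond and C3-N1 drops to a double bond. The drawn product holds a five-membered ring with sulfur and nitrogen side by side.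

As drawn, from left to right, this step is a 1,3-dipolar cycloaddition of a nitrile sulfide to an alkene.

From the structures one would expect a strongly downhill step, since the nitrile sulfide should be energy-rich and two new sigma bonds should replace two pi bonds. The forecaster thought that the two methyl groups next to the aryl-bearing carbon would take back part of that drive. The barrier should come from the reactivity of the nitrile sulfide weighed against a penalty from those methyl groups at C9. The forecaster judged that the ortho fluorine would change little.

To put a number on the climb, barriers are counted from the separated molecules; unless something else is named they are given in electronic energy, in the gas phase, at ωB97M-V/def2-TZVP//B3LYP-D3(BJ)/def2-SVP. The calculation finds a barrier in electronic energy above the separated molecules at ωB97M-V/def2-TZVP//B3LYP-D3(BJ)/def2-SVP in the gas phase that comes to 12.0 kcal/mol. The blind forecast of 15.0 kcal/mol for the barrier in electronic energy above the separated molecules at ωB97M-V/def2-TZVP//B3LYP-D3(BJ)/def2-SVP in the gas phase lies 3.0 kcal/mol over the calculated value.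

The next question is the starting point of the count. Two partners can also meet in a complex before they react, and the same saddle point then carries a barrier in electronic energy above the complex of the two partners at ωB97M-V/def2-TZVP//B3LYP-D3(BJ)/def2-SVP in the gas phase that comes to 17.8 kcal/mol. For the two zeros, counted from the complex of the two partners the barrier in electronic energy at B3LYP-D3(BJ)/def2-SVP in the gas phase is 6.9 kcal/mol higher than counted from the separated molecules. One caution: in a basis of this size each partner borrows the other's basis functions once the two are close, which lowers the complex and the transition state by a few kcal/mol against the separated molecules (basis-set superposition).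

Now the level of theory: keeping the structures of the saddle point and of the minima on both sides as B3LYP-D3(BJ)/def2-SVP gave them, the barrier in electronic energy above the separated molecules in the gas phase is 6.1 kcal/mol at B3LYP-D3(BJ)/def2-SVP, 8.4 kcal/mol at B3LYP-D3(BJ)/def2-TZVP, 11.2 kcal/mol at M06-2X/6-311+G(d,p), 11.1 kcal/mol at M06-2X/6-31G(d) and 12.0 kcal/mol at ωB97M-V/def2-TZVP. Taking the first basis change on its own, going from B3LYP-D3(BJ)/def2-SVP to B3LYP-D3(BJ)/def2-TZVP//B3LYP-D3(BJ)/def2-SVP, in electronic energy in the gas phase, raises the barrier, counted from the separated molecules, by 2.4 kcal/mol. With the functional exchanged, going from B3LYP-D3(BJ)/def2-SVP to M06-2X/6-31G(d)//B3LYP-D3(BJ)/def2-SVP, in electronic energy in the gas phase, raises the barrier, counted from the separated molecules, by 5.0 kcal/mol, and going from B3LYP-D3(BJ)/def2-SVP to M06-2X/6-311+G(d,p)//B3LYP-D3(BJ)/def2-SVP, in electronic energy in the gas phase, raises the barrier, counted from the separated molecules, by 5.1 kcal/mol.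

Continuum solvent comes at the end of the list: going from the gas phase to a conductor-like polarizable continuum model of acetonitrile at B3LYP-D3(BJ)/def2-SVP, in electronic energy, raises the barrier, counted from the separated molecules, by 2.1 kcal/mol, and going from the gas phase to the SMD (solvation model based on density) continuum model of acetonitrile at B3LYP-D3(BJ)/def2-SVP, in electronic energy, raises the barrier, counted from the separated molecules, by 2.4 kcal/mol. The second solvent comes next: going from the gas phase to a conductor-like polarizable continuum model of toluene at B3LYP-D3(BJ)/def2-SVP, in electronic energy, raises the barrier, counted from the separated molecules, by 1.2 kcal/mol, and going from the gas phase to the SMD (solvation model based on density) continuum model of toluene at B3LYP-D3(BJ)/def2-SVP, in electronic energy, raises the barrier, counted from the separated molecules, by 2.0 kcal/mol.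

There remains the question of where the step leads. The step ends with a reaction energy of -51.8 kcal/mol in electronic energy between the separate, relaxed molecules of the two sides at ωB97M-V/def2-TZVP//B3LYP-D3(BJ)/def2-SVP in the gas phase. The blind forecast of -42.0 kcal/mol for the reaction energy in electronic energy between the separate, relaxed molecules of the two sides at ωB97M-V/def2-TZVP//B3LYP-D3(BJ)/def2-SVP in the gas phase lies 9.8 kcal/mol over the calculated value. The path has a reaction energy of -46.0 kcal/mol in electronic energy between the minima at the two ends of the path at ωB97M-V/def2-TZVP//B3LYP-D3(BJ)/def2-SVP in the gas phase. The same path shows a reaction energy of -37.2 kcal/mol in electronic energy between the minima at the two ends of the path at B3LYP-D3(BJ)/def2-SVP in the gas phase.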